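`C[C@H:3]1[CH:5]=[C:9](C2CC2)[CH2:2][C:7]1=[O:1]`

The bonds to look for are C3-C7 and C2-C7, the two ring bonds at the carbonyl carbon, in this reaction: `C[C@H:3]1[CH:5]=[C:9](C2CC2)[CH2:2][C:7]1=[O:1]>>C/[CH:3]=[CH:5]\[C:9](C1CC1)=[CH2:2].[C-:7]#[O+:1]`. As drawn, from left to right, this step is a cheletropic loss of carbon monoxide from a cyclic ketone to a diene.

The starting material, `C[C@H:3]1[CH:5]=[C:9](C2CC2)[CH2:2][C:7]1=[O:1]`, is a five-membered ring built from C3, C5, C9, C2 and C7. C7 is the carbonyl carbon: it bears O1 through a double bond, carries no hydrogen, and has C3 on one side and C2 on the other. C3 bears a methyl group and one hydrogen, and it is a stereocentre as drawn. C2 is a methylene carbon with two hydrogens. C5 bears one hydrogen, C9 bears a cyclopropyl group, and the two are joined by the ring's carbon-carbon double bond.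

Two bonds break, C3-C7 and C2-C7, and the drawing shows no bond forming between atoms that were apart. C7 and O1 become the small molecule `[C-]#[O+]`, in which the link between them is drawn as a triple bond in place of the double bond of the ketone. In the carbon chain, C5-C9 drops to a single bond, C3-C5 rises to a double bond, and C9-C2 rises to a double bond. The five-membered ring is gone, and the open diene `[CH2:2]=[C:9](/[CH:5]=[CH:3]\C)C1CC1` has its two new double bonds on either side of C5-C9. C3 now bears the methyl group and one hydrogen as an alkene carbon and is no longer a stereocentre, with the methyl group and C9 drawn cis across C3-C5. C2 is now a terminal methylene end. The cyclopropyl ring and the methyl group stand outside the list of bonds that change.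

In this class one molecule passes through the saddle point; level, geometries and harmonic frequencies: B3LYP-D3(BJ)/def2-SVP, gas phase; both barriers count from the reactant at its lowest located minimum. The energy that vibrations keep at absolute zero, the zero-point energy, differs between starting point and saddle point: that difference is added. This reaction's barrier: 57.1 kcal/mol in electronic energy, 54.7 kcal/mol with zero-point energy; the correction is -2.4 kcal/mol. In the 383 reactions counted for this class the median correction is -2.5 kcal/mol, four in five from -2.8 kcal/mol to -2.3 kcal/mol. Taking 2.5 kcal/mol off the electronic barrier of each of these reactions gave the one with zero-point energy to within 0.3 kcal/mol in at least four cases in five: the margin to keep. What the median correction gives here, 54.6 kcal/mol, misses the computed 54.7 kcal/mol by 0.1 kcal/mol: inside the margin.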